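A blind forecast of this step could draw on the drawn reaction, the bonds that change, the level and the medium, and it could draw on no energy, length or charge from the calculation. The reaction as drawn is `COC(=O)[CH:4]=[N+:2]=[N-:5].c1cc([C:8]#[CH:1])co1>>COC(=O)[C@H:4]1[N:2]=[N:5][CH:1]=[C:8]1c1ccoc1`. The step drawn here, read from left to right, is a 1,3-dipolar cycloaddition of a diazo compound to an alkyne. Partner A is `COC(=O)[CH:4]=[N+:2]=[N-:5]`, which bears N2, C4 and N5, and partner B is `[CH:1]#[C:8]c1ccoc1`, which bears C1 and C8. In partner A, C4 bears the ester group and N5 ends the diazo chain, with N2 between them. In partner B, C8 bears the furan ring and C1 is the terminal alkyne carbon. C4-C8 and N5-C1 are the two bonds that form, and the product holds a ring of five atoms: C4, N2, N5, C1 and C8. C4-N2 drops to a single bond and C8-C1 drops to a double bond in the drawn product.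

The forecaster reasoned that C4 would carry the nucleophilic character of the dipole, and that N5 would be the weaker end. The forecaster reasoned that the furan ring would push electron density toward C1 and would leave C8 the better accepting site. It reasoned that C4-C8 should therefore be the more advanced bond, with N5-C1 lagging behind. The forecaster judged that both forming bonds should still be long at the saddle point, and that the ring should be far from closed, so the transition state would lie early. The forecaster assumed that the furan ring would give the alkyne no strong activation toward this dipole, and it guessed the barrier from that.

The optimised saddle point has the reacting atoms in a ring of five atoms. Its geometry comes first, with C4-C8 at 2.32 Å at the transition state as the bond between the two substituted carbons. The forecast of 2.25 Å for C4-C8 proved 0.07 Å too short, which counts as a hit. The bond at the other end of the dipole stands as N5-C1 at 2.15 Å. The forecast of 2.45 Å for N5-C1 proved 0.30 Å too long. The closed ring has C4-C8 at 1.51 Å at the product end of the path and N5-C1 at 1.42 Å.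

The next question is how far the bonds have come, and for that the charges are IAO charges and the bond orders are of Wiberg's kind, in the IAO basis, at B3LYP-D3(BJ)/def2-SVP. The saddle point carries a bond order of 0.29 for C4-C8 at the transition state and a bond order of 0.33 for N5-C1. Elsewhere in the reacting ring it has a bond order of 1.25 for C4-N2, a bond order of 2.45 for C8-C1 and a bond order of 2.30 for N2-N5. Along the path the bonds change in one stage. At the transition state, C4-C8 and N5-C1 are about equally far along. The forecast that C4-C8 would be the more advanced bond does not hold. The two forming bonds have made 29% of their change in bond order on average at the transition state. The blind forecast that the transition state would be early holds: the saddle point is early.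

Energies can now enter the account. Unless something else is named, an energy here is an electronic energy at ωB97X-D/def2-TZVP on geometries from B3LYP-D3(BJ)/def2-SVP in the gas phase and a barrier is counted from the complex of the two partners. Reshaping the two partners costs energy, and here the electronic distortion energy of partner A at B3LYP-D3(BJ)/def2-SVP in the gas phase, 20.7 kcal/mol, is larger than that of partner B, 12.9 kcal/mol. Against that cost stands an electronic interaction energy of -17.4 kcal/mol between the two distorted partners at the transition state at B3LYP-D3(BJ)/def2-SVP in the gas phase. On the frontier orbitals of the two partners, the gap from the HOMO of partner A to the LUMO of partner B at B3LYP-D3(BJ)/def2-SVP, 6.3 eV, is larger than the gap from the HOMO of partner B to the LUMO of partner A at B3LYP-D3(BJ)/def2-SVP, 4.4 eV. The step as a whole comes to a reaction energy of -41.8 kcal/mol at ωB97X-D/def2-TZVP//B3LYP-D3(BJ)/def2-SVP in the gas phase, in electronic energy, between the minima at the two ends of the path.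

How high does the saddle point stand above the complex? The barrier in electronic energy above the complex of the two partners in the gas phase, always with the saddle point and the minima on both sides as optimised at B3LYP-D3(BJ)/def2-SVP, comes to 23.5 kcal/mol at B3LYP-D3(BJ)/def2-SVP, 24.2 kcal/mol at B3LYP/6-31G(d), 22.5 kcal/mol at PBE0-D3(BJ)/def2-SVP, 27.3 kcal/mol at ωB97X-D/6-311+G(d,p) and 28.4 kcal/mol at ωB97X-D/def2-TZVP. The blind forecast of 17.5 kcal/mol for the barrier in electronic energy above the complex of the two partners at ωB97X-D/def2-TZVP//B3LYP-D3(BJ)/def2-SVP in the gas phase proved 10.9 kcal/mol too low.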